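`CO/[CH:5]=[CH:7]\[O:4][CH2:6]/[CH:3]=[CH:1]/C>>CO[C@H:5]([C@@H:1](C)[CH:3]=[CH2:6])[CH:7]=[O:4]`

`CC(C)/[CH:5]=[CH:7]\[O:4][CH2:6]/[CH:3]=[CH:1]/C>>CC(C)[C@@H:5]([C@H:1](C)[CH:3]=[CH2:6])[CH:7]=[O:4]`

As drawn, from left to right, either reaction is a Claisen-type [3,3]-sigmatropic rearrangement of an allyl vinyl or allyl aryl ether, sulfide or amine.

The single change between the two structures is the group on C5: the methoxy member carries a methoxy group there, the isopropyl member an isopropyl group. Each reactant is an ether whose oxygen, O4, joins two carbon units. One is a vinyl unit of C7 and C5, bonded to O4 through C7. The other is an allyl unit: the methylene carbon C6 stands on O4 and is bonded to C3, and C3 is doubly bonded to C1, which bears a methyl group. In both reactions the C5-C1 bond forms and the O4-C6 bond breaks. C7-O4 and C6-C3 each rise to a double bond, while C5-C7 and C3-C1 each drop to a single bond. The varied group therefore sits on an atom that gains a bond. Each product is an aldehyde with C7 as its carbonyl carbon and O4 as its oxygen. Next to C7 stands C5, still bearing the methoxy or isopropyl group and now bonded to C1, which carries the methyl group and a terminal vinyl group of C3 and C6.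

Either member's barrier starts from the reactant at its lowest located minimum; all barriers here are electronic energies in the gas phase; the energies at both levels rest on the geometries optimised at B3LYP-D3(BJ)/def2-SVP; which barrier is the lower is said only for gaps over 1.0 kcal/mol. The members are compared by their boat transition states, and the chair ones are left out.

At B3LYP-D3(BJ)/def2-SVP the calculation gives 25.7 kcal/mol for the methoxy member and 29.5 kcal/mol for the isopropyl member: the two lie 3.8 kcal/mol apart, and the methoxy member has the lower barrier.

The barriers at ωB97M-V/def2-TZVP are 33.8 kcal/mol for the methoxy member and 36.0 kcal/mol for the isopropyl member: the two lie 2.2 kcal/mol apart, and the methoxy member has the lower barrier.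

With the change of level the methoxy member's barrier moves by +8.1 kcal/mol and the isopropyl member's by +6.5 kcal/mol: the gap (the isopropyl member's barrier less the methoxy member's) goes from +3.8 kcal/mol to +2.2 kcal/mol and so moves by 1.6 kcal/mol.

Among 1,459 counted pairs that 1,490 reactions of the class form, the median size of a barrier's move is 6.2 kcal/mol, that of a gap's move 0.5 kcal/mol; 1.1 kcal/mol or less is the move of eight gaps in ten; among the 841 pairs with a called gap at B3LYP-D3(BJ)/def2-SVP the order is the same at ωB97M-V/def2-TZVP for 701, the other way round for 2 and too close to call for 138; this pair is one of those counted.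

As for a further pair of this class, the estimate of the gap at ωB97M-V/def2-TZVP is the gap at B3LYP-D3(BJ)/def2-SVP, to within 1.1 kcal/mol in eight cases of ten; a single barrier is another matter: its median move, 6.2 kcal/mol, is at least twice the gap's, 0.5 kcal/mol; what is counted is what the change of level does to a pair's gap, not the error of either level.

This pair's own move of the gap, 1.6 kcal/mol, lies beyond the 1.1 kcal/mol that covers eight cases of ten; the methoxy member has the lower barrier at B3LYP-D3(BJ)/def2-SVP and at ωB97M-V/def2-TZVP alike: the order holds.

How often such an estimate holds was counted on some computed cases of the class; for further cases it may hold less often.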